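What sits on and next to the reacting atoms? Read it off the drawing: `Brc1ccccc1[C:1]1=[CH:5][C:10](=[O:7])[C:9](=[O:8])[O:6]1>>Brc1ccccc1[C:1]([CH:5]=[C:10]=[O:7])=[O:6].[C-:9]#[O+:8]`. The step drawn here, read from left to right, is a loss of carbon monoxide from a furan-2,3-dione to an alpha-oxoketene.

The left side is one molecule, `[O:7]=[C:10]1[CH:5]=[C:1](c2ccccc2Br)[O:6][C:9]1=[O:8]`, with a five-membered ring of C1, C5, C10, C9 and O6. Which atoms are in play? C9 is a carbonyl carbon: it carries O8 through a double bond and is joined to the ring oxygen O6 and to C10. C10 is a ketone carbon, with O7 on it, and its other ring neighbour is C5. C5 bears one hydrogen and is double-bonded to C1. C1 holds O6 and a phenyl ring with a bromine on the ring carbon next to the point of attachment.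

And the right side? It has two molecules: the alpha-oxoketene `[O:7]=[C:10]=[CH:5][C:1](=[O:6])c1ccccc1Br` and carbon monoxide, `[C-:9]#[O+:8]`. What is gone? Two bonds break: O6-C9 and C9-C10. Between new pairs of atoms no bond forms. O6-C1 rises to a double bond, C5-C1 drops to a single bond and C10-C5 rises to a double bond. C1 is now a ketone carbon, and C5, C10 and O7 make up the ketene unit. C9-O8 rises to a triple bond, with a formal negative charge on C9 and a formal positive charge on O8.

Both levels are run on one set of geometries, from B3LYP-D3(BJ)/def2-SVP; all energies are electronic energies in the gas phase; reaction energies are differences between the separate, relaxed molecules of the two sides. This step's reaction energy is 19.2 kcal/mol at B3LYP/def2-SVP and 22.2 kcal/mol at B3LYP-D3(BJ)/def2-SVP: a shift of +3.0 kcal/mol. In this class, with 350 steps counted, the shift has a median of +3.0 kcal/mol, eight of ten from +2.6 kcal/mol to +3.2 kcal/mol; this step, one of those counted, lies inside that span. Given a further step of the class, add 3.0 kcal/mol to the value at B3LYP/def2-SVP, and the result estimates its reaction energy at B3LYP-D3(BJ)/def2-SVP, allowing 0.4 kcal/mol, as far as that span reaches from the median; that margin is on the change of level alone. On this step 19.2 kcal/mol plus 3.0 kcal/mol gives 22.2 kcal/mol, which is the value computed at B3LYP-D3(BJ)/def2-SVP to the tenth. On the same geometries the more reliable ωB97M-V/def2-TZVP gives this step a reaction energy of +13.6 kcal/mol.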